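The bonds at stake in `C[S:1]Cc1ccccc1Cl.COC(=O)[CH2:9][Br:4]>>COC(=O)[CH2:9][S@@+:1](C)Cc1ccccc1Cl.[Br-:4]` are S1-C9, which forms, and C9-Br4, which breaks. The step drawn here, read from left to right, is a bimolecular alkylation of a sulfide by an alkyl halide to a sulfonium salt. I read the partners now. S1 carries a methyl group and a benzylic methylene, and the ring bears a chlorine on the carbon next to the one holding that methylene. C9 is a methylene with the ester group on one side and Br4 on the other. On the right, S1 has three carbon neighbours and a formal positive charge, and Br4 stands alone as bromide with a formal negative charge. Two neutral molecules go in, two ions come out. One saddle point lies between the two ends of this step.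

So what do I mean by the barrier of that one saddle point? How high is it? In which kind of energy do I quote it? From which zero do I count it? I take these in turn.

I fix the convention now: barriers are counted from the separated molecules; unless something else is named they are given in electronic energy, in a conductor-like polarizable continuum model of acetonitrile, at ωB97M-V/def2-TZVP//B3LYP-D3(BJ)/ma-def2-SVP (with p functions on hydrogen); the geometries were optimised in that medium too. I start with the bare electronic count and write down a 15.9 kcal/mol barrier in electronic energy above the separated molecules at ωB97M-V/def2-TZVP//B3LYP-D3(BJ)/ma-def2-SVP (with p functions on hydrogen) in a conductor-like polarizable continuum model of acetonitrile. Zero-point energy is my next addition. That kind of energy brings a 16.2 kcal/mol barrier in electronic energy with zero-point energy above the separated molecules at ωB97M-V/def2-TZVP//B3LYP-D3(BJ)/ma-def2-SVP (with p functions on hydrogen) in a conductor-like polarizable continuum model of acetonitrile. Enthalpy comes next, and the calculation places a 16.4 kcal/mol barrier in enthalpy above the separated molecules at ωB97M-V/def2-TZVP//B3LYP-D3(BJ)/ma-def2-SVP (with p functions on hydrogen) in a conductor-like polarizable continuum model of acetonitrile. Free energy is the next kind, with every vibration treated as harmonic. Here I get a 28.7 kcal/mol barrier in free energy (harmonic, 1 atm) above the separated molecules at ωB97M-V/def2-TZVP//B3LYP-D3(BJ)/ma-def2-SVP (with p functions on hydrogen) in a conductor-like polarizable continuum model of acetonitrile.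

The soft vibrations need a word of their own. The treatment of low modes after Grimme places each vibration's entropy between that of a harmonic oscillator and that of a free rotor, the softer the vibration the closer to the rotor, while zero-point energy and enthalpy stay harmonic. With that treatment I write a 29.9 kcal/mol barrier in free energy (low modes after Grimme, 1 atm) above the separated molecules at ωB97M-V/def2-TZVP//B3LYP-D3(BJ)/ma-def2-SVP (with p functions on hydrogen) in a conductor-like polarizable continuum model of acetonitrile. The standard state remains. I switch it and return to the harmonic treatment, which leaves a 26.8 kcal/mol barrier in free energy (harmonic, 1 M) above the separated molecules at ωB97M-V/def2-TZVP//B3LYP-D3(BJ)/ma-def2-SVP (with p functions on hydrogen) in a conductor-like polarizable continuum model of acetonitrile. The low-mode treatment in that standard state carries a 28.0 kcal/mol barrier in free energy (low modes after Grimme, 1 M) above the separated molecules at ωB97M-V/def2-TZVP//B3LYP-D3(BJ)/ma-def2-SVP (with p functions on hydrogen) in a conductor-like polarizable continuum model of acetonitrile.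

Every count so far stands on the separated molecules. The two partners also form a complex, and that minimum is a zero of its own. Counted from the complex, the electronic figure is a 19.9 kcal/mol barrier in electronic energy above the complex of the two partners at ωB97M-V/def2-TZVP//B3LYP-D3(BJ)/ma-def2-SVP (with p functions on hydrogen) in a conductor-like polarizable continuum model of acetonitrile. Free energy from that zero stands at a 21.3 kcal/mol barrier in free energy (harmonic, 1 atm) above the complex of the two partners at ωB97M-V/def2-TZVP//B3LYP-D3(BJ)/ma-def2-SVP (with p functions on hydrogen) in a conductor-like polarizable continuum model of acetonitrile. With the low-mode treatment I have a 20.3 kcal/mol barrier in free energy (low modes after Grimme, 1 atm) above the complex of the two partners at ωB97M-V/def2-TZVP//B3LYP-D3(BJ)/ma-def2-SVP (with p functions on hydrogen) in a conductor-like polarizable continuum model of acetonitrile. How far apart do the two zeros lie? Counted from the complex of the two partners the barrier in electronic energy at B3LYP-D3(BJ)/ma-def2-SVP (with p functions on hydrogen) in a conductor-like polarizable continuum model of acetonitrile is 5.5 kcal/mol higher than counted from the separated molecules. Keep basis-set superposition in mind: with a double-zeta basis, partners that sit close use each other's basis functions, so the complex and the saddle point both come out a few kcal/mol too low relative to the separated molecules.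

Where does the step lead? I note a reaction energy in electronic energy between the minima at the two ends of the path at ωB97M-V/def2-TZVP//B3LYP-D3(BJ)/ma-def2-SVP (with p functions on hydrogen) in a conductor-like polarizable continuum model of acetonitrile that comes to -6.3 kcal/mol. I also note a reaction energy in electronic energy between the minima at the two ends of the path at B3LYP-D3(BJ)/ma-def2-SVP (with p functions on hydrogen) in a conductor-like polarizable continuum model of acetonitrile that comes to -7.1 kcal/mol.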